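How high is the barrier for this amide to turn, and what does the molecule do on the way up? We go to the board and draw it: `CC(=O)Nc1nc[c:3]([NH:4][C:6]([c:2]2c(C)ccc(C(=O)Nc3cccc(C(F)(F)F)c3)[cH:5]2)=[O:7])cn1`. What happens here is a rotation about the carbon-nitrogen bond in an N-aryl amide. Start and end share this one drawing, and every bond stays in place throughout, which leaves us to follow the positions of the atoms.

We begin with what sits on the moving bond. C6 carries O7, the carbonyl oxygen, and C2, a carbon of a benzene ring. That ring holds a methyl group on the carbon on one side of C2, while C5 on the other side bears a hydrogen. Further round, the ring carries a second amide, which leads to a phenyl ring with a trifluoromethyl group. N4 carries H4 and C3, and C3 belongs to a pyrimidine ring with an acetylamino group at its far end. A neural network potential named OrbMol v2 supplied both geometries and energies.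

The drawing leaves us several questions. Which atom keeps O7 company at each end of the motion? What happens to C6-N4 along the way? Does N4 keep its shape? Do the two rings stay still while the amide turns?

We take the two ends first and keep our eyes on O7. The side of O7 is held by C3 in the first minimum and by H4 in the second minimum. Two torsions track the journey on the board. The torsion angle O7-C6-N4-C3 is about 0° in the first minimum, -59° at the saddle point and about -170° in the second minimum. The dihedral angle O7-C6-N4-H4 reads 65° at the saddle, against about 170° in the first minimum and about 5° in the second minimum. At the transition state C3 and H4 straddle the carbonyl plane and lean toward O7.

Now we look at the atoms of the amide itself. C6-N4 is 1.46 Å at the saddle, against 1.37 Å in the first minimum and 1.37 Å in the second minimum. C6-O7 is 1.21 Å in the first minimum, 1.20 Å in the transition state and 1.21 Å in the second minimum. The angle sum at N4 moves from 359° through about 335° in the transition state to 360°.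

The rings take part too. C3-N4 turns as well on the way. A turn about C6-C2 comes with the motion. The departure from flat about C6-C2 is about 45° in the first minimum, about 10° at the saddle point and about 55° in the second minimum.

With the shape in hand, we note where the numbers come from. OrbMol v2 was trained to match ωB97M-V in def2-TZVPD. We turn to the energies. Energies are gas-phase electronic energy, counted from the starting minimum. We read a 13.9 kcal/mol barrier on the climb from the first minimum. The barrier belongs to one initial conformer. The end lies at 0.8 kcal/mol against the start, which counts as level. One route stays open on our board. Just one of the two ways over the top was followed.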